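Two bonds break in `C[C:3]1=[CH:5][CH2:2][O:6][S@@:9](=O)[CH2:7]1>>C[C:3]([CH:5]=[CH2:2])=[CH2:7].O=[S:9]=[O:6]`: C7-S9 and C2-O6. As drawn, from left to right, this step is a retro-hetero-Diels-Alder loss of sulfur dioxide from a sultine to a diene. The remaining changes sit on bonds already present: C7-C3 rises to a double bond, C5-C2 rises to a double bond, O6-S9 rises to a double bond, and C3-C5 drops to a single bond.

Now the reactant, going round the ring as drawn. It has six ring atoms: C3, C5, C2, O6, S9, C7, and back to C3. The one ring double bond is C3-C5. C3 carries the methyl group and has no hydrogen; C5 carries one hydrogen. C2 is a methylene carbon between C5 and the ring oxygen O6. C7 is a methylene carbon between C3 and S9. S9 holds three atoms: O6 and C7 in the ring, and an oxygen outside the ring, double-bonded to it. That sulfur is the one stereocentre in the drawing. The four-carbon stretch C7, C3, C5, C2 is tied at one end to sulfur and at the other to oxygen, and that sulfur and that oxygen are joined to each other.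

What is new on the right: two separate molecules, the diene with methylene ends at C7 and C2 and the methyl group on C3, and sulfur dioxide, where S9 bears two oxygens and no carbon, its stereocentre gone. At the saddle point the reacting atoms form a ring of six atoms, and the shape is exo.

Gas phase, electronic energies, barriers from the reactant at its lowest located minimum; the geometries come from B3LYP-D3(BJ)/def2-SVP. This step's barrier reads 21.9 kcal/mol at B3LYP/def2-SVP and 21.6 kcal/mol at B3LYP-D3(BJ)/def2-SVP, a move by -0.3 kcal/mol. For that change the class's median is -0.6 kcal/mol over 78 steps computed alike; eight of ten lie between -2.1 kcal/mol and +0.3 kcal/mol; this step lies inside that span. What to allow for on a next step of this class computed alike: 1.5 kcal/mol around the barrier at B3LYP/def2-SVP with the class's median added, as in eight of ten or more of these steps. Held against this step: the sum, 21.3 kcal/mol, lies 0.3 kcal/mol from the barrier at B3LYP-D3(BJ)/def2-SVP, 21.6 kcal/mol: inside the allowance.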